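The forecaster could see the two drawn structures, the bonds that change, and the level and medium for which an answer was wanted; it could see no energy, no length and no bond order from the calculation. The reactant is `N[c:7]1[cH:5][nH:2][cH:4][n:9]1`, a five-membered ring in which C7 bears the amino group and stands between N9 and C5, while C5 carries H5 and is joined to N2, the ring nitrogen that bears a hydrogen. In the product `N[C@@H:7]1[C-:5]=[NH+:2][CH:4]=[N:9]1` the hydrogen has moved to the neighbouring carbon. C5-H5 breaks and C7-H5 forms. C7 then has four single bonds as drawn, C5 is drawn with a negative formal charge and N2 with a positive one. H5, C5 and C7 are the three atoms of the ring that the reacting atoms make up at the transition state.

From these structures the forecaster reasoned that the shift would cost the ring its cyclic conjugation. It reasoned that the electrons left at C5 would sit as a carbene-like lone pair, and that N2 could steady that pair only in part. The forecaster held that the amino group would give no help once C7 is saturated. The product was therefore expected to be a tautomer of high energy. The forecaster argued that the barrier should exceed this cost by the reverse barrier, the one for the hydrogen going back to C5. For the geometry, the forecaster pictured a bridged arrangement in which the hydrogen would hang between the two carbons with both partial bonds stretched. It reasoned that a climb of this kind should put the transition state toward the product side, so the forming bond was expected to be the shorter of the two and the breaking bond the longer.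

The geometry is the place to begin. The calculation gives C5-H5 at 1.09 Å at the reactant end of the path and C7-H5 at 1.11 Å at the product end of the path, the two ordinary bonds between which H5 travels. At the saddle point it gives 1.23 Å for C7-H5 and 1.48 Å for C5-H5 at the transition state. How far the electrons have gone along needs a definition: the bond orders are of Wiberg's kind, in the IAO basis and the charges are IAO charges, at B3LYP-D3(BJ)/def2-SVP. By that count the calculation finds a bond order of 0.58 for C7-H5 at the transition state and a bond order of 0.30 for C5-H5. As a whole, the two forming and breaking bonds have made 68% of their change in bond order on average, and the path runs in one stage. The ring takes part as well, with a bond order of 1.15 for C7-C5 at the transition state and a bond order of 1.28 for C5-N2. The charge on the carbon that gives up the hydrogen can be followed too: the calculation gives C5 with a charge of -0.20 e at the reactant end of the path and C5 with a charge of -0.27 e at the transition state.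

Now the energies, for which one convention applies: what follows is electronic energy at ωB97M-V/def2-TZVP on geometries from B3LYP-D3(BJ)/def2-SVP in the gas phase wherever nothing else is named, with each barrier counted from the minimum at the reactant end of the path. The calculation gives a reaction energy of 54.2 kcal/mol in electronic energy between the minima at the two ends of the path at ωB97M-V/def2-TZVP//B3LYP-D3(BJ)/def2-SVP in the gas phase. For the climb to the saddle point it gives a barrier of 62.1 kcal/mol in electronic energy above the minimum at the reactant end of the path at ωB97M-V/def2-TZVP//B3LYP-D3(BJ)/def2-SVP in the gas phase.

The guesses can now be taken one at a time. On the forming bond: the blind forecast of 1.28 Å for C7-H5 at the transition state came out 0.05 Å too long, which counts as a hit. On the breaking bond: the forecast of 1.38 Å for C5-H5 came out 0.10 Å too short, which counts as a hit. On the place of the saddle point along the path: the blind forecast that the transition state would be late holds: the transition state is late. On the height of the climb: the blind forecast of 68.0 kcal/mol for the barrier in electronic energy above the minimum at the reactant end of the path at ωB97M-V/def2-TZVP//B3LYP-D3(BJ)/def2-SVP in the gas phase came out 5.9 kcal/mol too high.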